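At the reactant end of the path lie two molecules, and the step as drawn runs `CC(=O)[C:8](C)=[N+:2]=[N-:9].C[C:7]#[C:5]C1CCC1>>CC(=O)[C@:8]1(C)[N:2]=[N:9][C:5](C2CCC2)=[C:7]1C`. As drawn, from left to right, this step is a 1,3-dipolar cycloaddition of a diazo compound to an alkyne. In `CC(=O)[C:8](C)=[N+:2]=[N-:9]` the carbon C8 carries a methyl group and an acetyl group and is doubly bonded to N2, which bears a formal positive charge; N2 is doubly bonded in turn to the terminal nitrogen N9, which bears a formal negative charge. In `C[C:7]#[C:5]C1CCC1` the triple bond C7-C5 has a methyl group on C7 and a cyclobutyl ring on C5. Two bonds form in the drawing: C8-C7 and N9-C5. They close a ring of five atoms: C8, N2, N9, C5 and C7. C8-N2 drops to a single bond. C7-C5, a triple bond in the reactant, stands as a double bond in the product. In the new ring, C8 keeps its methyl and acetyl groups, C7 keeps its methyl group, and C5 keeps the cyclobutyl ring, a ring of four atoms. C8 then bears four different substituents, and the drawn product has no formal charges.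

What the structures leave open is how the energy runs along the path and where its highest point lies. Unless the sentence names something else, read every energy as electronic energy at B3LYP-D3(BJ)/def2-SVP in the gas phase and every barrier as measured from the complex of the two partners. The charges are IAO charges and the bond orders are of Wiberg's kind, in the IAO basis. Along the path the bonds change in one stage. The atoms to watch are C8 and C7 on one side, N9 and C5 on the other. The point at 2% of the stretch of the path in which the bonds change has an electronic energy at B3LYP-D3(BJ)/def2-SVP in the gas phase of 14.7 kcal/mol above the complex of the two partners, with 2.65 Å for C8-C7 (bond order 0.05), 2.52 Å for N9-C5 (0.06).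

Where does the transition state lie? The transition state is reached at 34% of the stretch of the path in which the bonds change. How high is the barrier? The calculation gives a barrier that comes to 23.0 kcal/mol in electronic energy above the complex of the two partners at B3LYP-D3(BJ)/def2-SVP in the gas phase, and beside it stands a barrier that comes to 24.4 kcal/mol in electronic energy above the complex of the two partners at ωB97M-V/def2-TZVP//B3LYP-D3(BJ)/def2-SVP in the gas phase. Is this transition state early or late in its bond orders? At the transition state the two forming bonds stand, on average, at 28% of their change in bond order; under 40% counts as early and over 60% as late, so it is early; the per cent of the stretch measures something else, the place on the way. The reacting atoms form a ring of five atoms there, and the carbonyl group on C8 is s-trans, with its oxygen on the side of its bond to C8 away from the double bond C8-N2.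

Beyond the transition state, the bonds to look at are again C8-C7 and N9-C5. The point at 51% of the stretch of the path in which the bonds change has an electronic energy at B3LYP-D3(BJ)/def2-SVP in the gas phase of 19.1 kcal/mol above the complex of the two partners, with 2.11 Å for C8-C7 (bond order 0.49), 2.03 Å for N9-C5 (0.52). The path goes on beyond the point at 51% of that stretch: the energy there is still 55.7 kcal/mol above the minimum at the product end of the path. The step has a reaction energy of -36.6 kcal/mol in electronic energy between the minima at the two ends of the path at B3LYP-D3(BJ)/def2-SVP in the gas phase.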